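What could the forecaster see? It had the drawn structures and the bonds that change. It could see no energy, no length and no bond order from the calculation. The reaction as drawn is `C[C:5]#[N+:8][CH2-:4].C[C:1]#[C:6]c1ccccc1>>C[C:5]1=[N:8][CH2:4][C:1](C)=[C:6]1c1ccccc1`. The step drawn here, read from left to right, is a 1,3-dipolar cycloaddition of a nitrile ylide to an alkyne. Partner A is `[CH2-:4][N+:8]#[C:5]C`, which bears C4, C5 and N8, and partner B is `C[C:1]#[C:6]c1ccccc1`, which bears C1 and C6. C4 is the methylene end of partner A, and C5 is its nitrile carbon, joined to N8. C1 and C6 are the two carbons of the triple bond in partner B; C1 bears a methyl group and C6 a phenyl ring. The new bonds are C5-C6 and C4-C1. The product is a five-membered ring.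

Three things have to be known: how long the forming bonds are at the transition state, where that state lies on the path, and how high the barrier is. The forecaster reasoned that C4 would push electron density into the alkyne. It reasoned that C1 could best accept that density, since negative character at C6 would spread into the phenyl ring. The forecaster expected C4-C1 to be shorter than C5-C6 at the transition state. The forecaster judged that the alkyne had only weak activation. It reasoned that bringing two molecules together would add an entropy term to the free energy. The forecaster reasoned that a strongly exothermic step should reach its transition state before the midpoint of the path. It concluded that the transition state would be early.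

Geometry can be tested before any energy. Bond orders are Wiberg bond orders in the IAO basis and charges are IAO charges, at B3LYP-D3(BJ)/def2-SVP. The optimised saddle point has a C5-C6 distance of 2.47 Å at the transition state. The forecast of 2.55 Å for C5-C6 was 0.08 Å too long, which counts as a hit. The same structure has a C4-C1 distance of 2.47 Å. The forecast of 2.25 Å for C4-C1 was 0.22 Å too short.

What distances do these bonds have to reach? The ring has a C5-C6 distance of 1.49 Å at the product end of the path and a C4-C1 distance of 1.51 Å. Distances alone leave the question of bonding open, so what do the bond orders say? The saddle point carries a bond order of 0.16 for C5-C6 at the transition state and a bond order of 0.22 for C4-C1. Inside the partners one finds a bond order of 2.53 for C6-C1 and a bond order of 1.41 for C4-N8.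

Is there a stop on the way to the ring? Along the path the bonds change in one stage. How much of the road has been covered at the saddle point? C5-C6 has covered 15% of the way to its product bond order at the transition state, and C4-C1 has covered 21% of the way to its product bond order. The two forming bonds have made 18% of their change in bond order on average. The calculation also yields a synchronicity of 0.84 at the transition state. The blind forecast that the transition state would be early holds: this is an early transition state.

That leaves the height, and what it is made of. Unless something else is named, barriers are counted from the separated molecules and given in free energy (low modes after Grimme, 1 atm), in the gas phase, at ωB97M-V/def2-TZVP//B3LYP-D3(BJ)/def2-SVP. Reaching the saddle point takes 11.7 kcal/mol of electronic energy to distort partner A into its transition-state shape at B3LYP-D3(BJ)/def2-SVP in the gas phase. Partner B asks for 7.2 kcal/mol of electronic energy to distort partner B into its transition-state shape at B3LYP-D3(BJ)/def2-SVP in the gas phase. Against these stands an electronic interaction energy of -12.2 kcal/mol between the two distorted partners at the transition state at B3LYP-D3(BJ)/def2-SVP in the gas phase. The 11.7 kcal/mol of electronic energy to distort partner A, the 7.2 kcal/mol of electronic energy to distort partner B and the electronic interaction energy of -12.2 kcal/mol between them add up to the barrier of 6.7 kcal/mol in electronic energy above the separated molecules at B3LYP-D3(BJ)/def2-SVP in the gas phase. The calculation then arrives at a 22.9 kcal/mol barrier at ωB97M-V/def2-TZVP//B3LYP-D3(BJ)/def2-SVP in the gas phase, in free energy (low modes after Grimme, 1 atm), above the separated molecules. The blind forecast of 21.0 kcal/mol for the barrier in free energy (low modes after Grimme, 1 atm) above the separated molecules at ωB97M-V/def2-TZVP//B3LYP-D3(BJ)/def2-SVP in the gas phase was 1.9 kcal/mol too low, which counts as a hit.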